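A methyl group sits on each of the two carbons that react in `C/[CH:9]=[N:5]\N.C[CH:1](O)[NH2:6]>>[H]/[N:6]=[C:1](\C)O.C[CH2:9][NH:5]N`, a hydroxyl group sits on C1 and an amino group sits on N5. What changes in this step is this: a carbon-hydrogen bond forms, a hydrogen-nitrogen bond forms, a carbon-hydrogen bond breaks, a hydrogen-nitrogen bond breaks, a carbon-nitrogen single bond becomes a double bond and a carbon-nitrogen double bond becomes a single bond; the class of this step holds steps that start from two molecules, taken from a public data set and computed anew, that share one pattern of such changes with it. Membership goes by the changing bonds and by which of them share an atom, not by what else the molecules bear; the largest member has 9 non-hydrogen atoms. The molecule on the left is the hydrazone of acetaldehyde, in which C9 carries one hydrogen and is joined to N5 by a double bond. Its partner is an amino alcohol, in which C1 also carries the hydrogen H1 and the amino nitrogen N6, and N6 bears H6 and a further hydrogen. The two molecules exchange two hydrogens: C1-H1 breaks and H1-C9 forms, while N6-H6 breaks and H6-N5 forms. C1-N6 rises to a double bond and C9-N5 drops to a single bond. At the saddle point, C1, H1, C9, N5, H6 and N6 form a ring of six atoms. One product is an imidic acid, whose N6 now bears a single hydrogen. The other is ethylhydrazine, whose C9 now bears two hydrogens and whose N5 now bears the former H6.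
Both barriers are electronic energies in the gas phase, counted from the separated molecules, on geometries from B3LYP-D3(BJ)/def2-SVP. This step's barrier is 31.1 kcal/mol at B3LYP-D3(BJ)/def2-SVP and 41.7 kcal/mol at ωB97M-V/def2-TZVP: it moves by +10.6 kcal/mol. Eight of ten of the 33 steps of its class computed alike show a move between +10.0 kcal/mol and +12.0 kcal/mol, with a median of +10.6 kcal/mol: this step lies inside that span. What to allow for on a next step of this class computed alike: 1.4 kcal/mol around the barrier at B3LYP-D3(BJ)/def2-SVP with the class's median added, as in eight of ten or more of these steps. If nothing is added, this step's barrier at B3LYP-D3(BJ)/def2-SVP is 10.6 kcal/mol off the one at ωB97M-V/def2-TZVP; the class's median added gives a sum of 41.7 kcal/mol, 0.0 kcal/mol away: within the allowance. This step belongs to the 33 steps counted.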